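Read off `CO[C:3](C)=[C:9]=O.C1CC([CH:6]=[O:5])C1>>CO[C@@:3]1(C)[C:9](=O)[O:5][C@H:6]1C1CCC1`, a methoxy group and a methyl group sit on C3, the end carbon of the ketene, and the neighbouring central carbon C9 carries the ketene oxygen. The ketene has no hydrogen on C3 or C9, and its two double bonds, one to C3 and one to the oxygen, meet at C9. The second molecule is an aldehyde built on a cyclobutane ring: its carbonyl carbon C6 carries one hydrogen and the cyclobutyl group, and O5 is its carbonyl oxygen. Two bonds form between the molecules. C3-C6 forms between the ketene end carbon and the carbonyl carbon of the aldehyde, and C9-O5 forms between the central ketene carbon and the aldehyde oxygen. In the same step C3-C9 drops to a single bond and C6-O5 drops to a single bond. The product is a cyclic ester with a new ring of four atoms. C9 is now the ester carbon, bonded to O5 within the ring, while C3 and C6 are now saturated ring carbons, each drawn with a defined configuration.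

As drawn, this reaction is a [2+2] cycloaddition of a ketene with a carbonyl compound to a beta-lactone; a card (the numbers of one class's reactions, counted together) of that class is counted over 43 such reactions that we have computed ourselves; they all pair dichloroketene, or a ketene with a methyl group and a further group on its end carbon, with an aliphatic aldehyde. Electronic energies throughout, at ωB97M-V/def2-TZVP//B3LYP-D3(BJ)/def2-SVP in the gas phase; barriers are measured from the separated molecules. With 20.5 kcal/mol as their median, eight of ten of the card's barriers fall between 14.8 kcal/mol and 26.1 kcal/mol. With each member left out in turn, the median of the others misses its barrier by 3.4 kcal/mol on the mean and comes within two kcal/mol for 37% of them. Estimated from the other members alone, this reaction's barrier is 20.5 kcal/mol. The calculation on this reaction itself puts the barrier at 14.9 kcal/mol. Of the card's barriers eight in ten fill a range, and this one lies at its lower edge, within 0.1 kcal/mol of that end. The estimate missed by 5.6 kcal/mol, too high; that is larger than the card's mean error of 3.4 kcal/mol. At the saddle point, for C3-C6 eight of ten of the card's reactions have 2.11 Å to 2.60 Å, the card estimates 2.39 Å, and the calculation gives 2.43 Å; for C9-O5 eight of ten of the card's reactions have 1.58 Å to 2.08 Å, the card estimates 1.86 Å, and the calculation gives 1.91 Å.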